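`C[N+:3](C)([CH2:9][CH:5]=[CH2:1])[CH-:6][c:8]1ccccn1`

The opening thought on seeing this step goes to the negatively charged carbon C6 beside the cationic nitrogen N3: `C[N+:3](C)([CH2:9][CH:5]=[CH2:1])[CH-:6][c:8]1ccccn1>>C[N:3](C)[C@@H:6]([CH2:1][CH:5]=[CH2:9])[c:8]1ccccn1`. As drawn, from left to right, this step is a [2,3]-sigmatropic rearrangement of an allylic sulfonium or ammonium ylide. In the reactant N3 carries two methyl groups, C6 and the allyl chain, which is attached through C9 and ends in the double bond between C5 and C1. C6 carries one hydrogen and the pyridine ring, joined through C8. In the product N3 is a neutral amine nitrogen, and C6 is a tetrahedral carbon bearing N3, the ring and the new chain. C1-C6 forms and C9-N3 breaks, while C5-C9 rises to a double bond and C1-C5 drops to a single bond.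

The forecaster reasoned that C6 would attack C1 and that C9 would let go of N3 in the same event. The forecaster thought that the cationic nitrogen and conjugation into the pyridine ring would stabilise the carbanion at C6. The forecaster argued that part of this stabilisation would be lost as C6 became tetrahedral, and that this loss would raise the barrier somewhat. The forecaster judged that the neutral amine product with no charge separation would make the step strongly exothermic. The forecaster reasoned that such a driving force should place the transition state early along the path. The forming bond C1-C6 should then still be long, and the breaking bond C9-N3 should be only modestly stretched beyond its normal length. The forecaster concluded that the barrier would come from a balance between the driving force and the lost pyridyl stabilisation.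

The calculation starts from C9-N3 measuring 1.55 Å at the reactant end of the path. Along the path comes C9-N3 measuring 1.81 Å at the transition state; the forecast of 2.05 Å for C9-N3 is 0.24 Å longer than the calculated value. The new bond is read from the opposite side, with C1-C6 measuring 1.55 Å at the product end of the path. Back along the path stands C1-C6 measuring 3.07 Å at the transition state; the forecast of 2.30 Å for C1-C6 is 0.77 Å shorter than the calculated value.

By bond order is meant the Wiberg bond order in the IAO basis, by charge the IAO charge, at B3LYP-D3(BJ)/def2-SVP. The two bonds that change as drawn carry a bond order of 0.07 for C1-C6 at the transition state and a bond order of 0.61 for C9-N3. Within the allyl chain and toward the ring stand a bond order of 1.16 for C5-C9, a bond order of 1.82 for C1-C5 and a bond order of 1.29 for C6-C8. C1-C6 stands at 7% of its change in bond order, and C9-N3 stands at 30% of its change in bond order. The two forming and breaking bonds have made 19% of their change in bond order on average. The blind forecast that the transition state would be early holds: this is an early transition state. Along the path C1-C6 lags behind C9-N3. The saddle point has a single imaginary frequency of 275i cm-1, and C9-N3 makes up 95% of the stretching of the two forming and breaking bonds in the imaginary mode. At the departing carbon the calculation records a charge of -0.14 e on C9 at the reactant end of the path and a charge of -0.20 e on C9 at the transition state.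

What remains is the energy of the step. Unless something else is named, an energy here is an enthalpy at ωB97M-V/def2-TZVP on geometries from B3LYP-D3(BJ)/def2-SVP in the gas phase and a barrier is counted from the minimum at the reactant end of the path. The whole step comes to a reaction energy of -48.1 kcal/mol at ωB97M-V/def2-TZVP//B3LYP-D3(BJ)/def2-SVP in the gas phase, in enthalpy, between the minima at the two ends of the path. The height of the climb comes next. One set of structures, the saddle point and the minima on both sides as optimised at B3LYP-D3(BJ)/def2-SVP, gives a barrier in enthalpy above the minimum at the reactant end of the path in the gas phase of 1.7 kcal/mol at B3LYP-D3(BJ)/def2-SVP, 1.2 kcal/mol at B3LYP-D3(BJ)/6-31G(d), 5.2 kcal/mol at M06-2X/6-31G(d), 5.7 kcal/mol at ωB97X-D/6-311+G(d,p) and 6.6 kcal/mol at ωB97M-V/def2-TZVP. The blind forecast of 19.0 kcal/mol for the barrier in enthalpy above the minimum at the reactant end of the path at ωB97M-V/def2-TZVP//B3LYP-D3(BJ)/def2-SVP in the gas phase lies 12.4 kcal/mol over the calculated value.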